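`O[c+:3]1[n-:1][c:4]([OH:9])[cH:7][nH:2]1>>O[C+:3]([N:1]=[C:4]=[CH:7][OH:9])[NH-:2]`

Of the ring bond between the carbon that bears a hydrogen and the nitrogen that bears a hydrogen, and the two bonds of the migrating hydroxyl oxygen to the neighbouring ring carbons, which has come furthest at the transition state?

As drawn, the reactant `O[c+:3]1[n-:1][c:4]([OH:9])[cH:7][nH:2]1` is a five-membered ring of three carbons and two nitrogens with two hydroxyl groups, and the product `O[C+:3]([N:1]=[C:4]=[CH:7][OH:9])[NH-:2]` is an open chain. O9-C7 forms, C4-O9 breaks and C7-N2 breaks.

The Wiberg bond orders (IAO basis, at B3LYP-D3(BJ)/def2-SVP) of the bonds that change, each at the reactant end of the path, at the transition state and at the product end: O9-C7 0.09, 0.67, 1.03; C4-O9 1.07, 0.66, 0.09; C7-N2 1.11, 0.04, 0.00; N1-C4 1.23, 1.72, 1.96; C3-N1 1.47, 1.04, 0.99; C3-N2 1.25, 1.79, 1.83.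

C7-N2 is the ring bond from the carbon with a hydrogen to the nitrogen with a hydrogen, and C4-O9 ties the hydroxyl group to the adjacent ring carbon; at the transition state C7-N2, which breaks, has gone through 97% of its change in bond order, the most among the bonds that form or break, and C4-O9, which breaks, through 41%, the least.

The synchronicity at the transition state is 0.77: it is counted only over the bonds that form or break (O9-C7, C4-O9 and C7-N2), not over those that only change their order, and 1 would mean that all of them have gone through the same share of their change in bond order.

Again reactant end, transition state, product end of the path: the labelled atoms' IAO charges, at B3LYP-D3(BJ)/def2-SVP, in e: O9 -0.47, -0.37, -0.47; C4 0.27, 0.36, 0.20; N1 -0.44, -0.38, -0.27; C3 0.40, 0.44, 0.43; N2 -0.26, -0.53, -0.49; C7 -0.21, -0.23, -0.05.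

O9 is the oxygen of the hydroxyl group that changes its carbon, drawn on C4 in the ring and on C7 in the chain. In the calculation O9 is more positive at the transition state than at either end of the path: by 0.10 e than at the reactant end, by 0.10 e than at the product end.

N2 is the ring nitrogen with a hydrogen, drawn between C7 and the cationic carbon C3, and in the chain it is the terminal anionic nitrogen on C3. According to the computed charges, the largest shift toward negative charge among the labelled atoms on the way to the transition state is N2's: 0.27 e.

Reactant end of the path, transition state, product end: in that order, the sum of the Wiberg orders of the changing bonds that end at one atom: O9 (O9-C7 and C4-O9): 1.16, 1.33, 1.12, the transition state's the highest of the three; N2 (C7-N2 and C3-N2): 2.36, 1.83, 1.83, the transition state's neither the lowest nor the highest of the three by as much as 0.10.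

Where a labelled nitrogen or oxygen atom with two or more changing bonds is more positive at the transition state than at either end of the path, the sum of these bonds' orders is highest at the transition state, by 0.10 or more against both ends, in 97 of every 100 such atoms in the steps computed for this set as this one was, neither highest nor lowest by that much in 2, and lowest in 1; O9 belongs to the 97 with the highest sum at the transition state.

For this opening of the ring with the hydroxyl group's change of place, the calculation gives a 99.7 kcal/mol barrier in electronic energy above the minimum at the reactant end of the path at ωB97M-V/def2-TZVP//B3LYP-D3(BJ)/def2-SVP in the gas phase.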